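`[H]/N=C/[C:1](N)([C-:7]=[NH2+:8])[C:5](C)=O`

Look at the ring of three atoms in which everything happens at the saddle point: C1, C5 and C7. You find all three in the starting structure `[H]/N=C/[C:1](N)([C-:7]=[NH2+:8])[C:5](C)=O`. C1 is a carbon with four different neighbours: an amino group, an imine carbon, the acetyl carbon C5 and the carbon C7. As drawn, C7 bears a formal negative charge, and its double-bonded neighbour N8 bears the formal positive charge.

What has to move? Compare with the product `[H]/N=C/[C:1](N)=[C:7](\[C:5](C)=O)[NH2:8]`. The acetyl group no longer stands on C1; it stands on C7. So C5-C1 breaks and C7-C5 forms, and the acetyl carbon passes from one carbon to the adjacent one. C7 and C1 are bonded throughout, so the migrating C5 closes the three-membered ring with them at the saddle point. What happens to the bonds around it? C7-C1 rises to a double bond, and C7-N8 drops to a single bond. Both formal charges are gone in the product, and N8 ends as a plain amino group.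

Now for the energies, and here you need a convention: what follows is electronic energy at B3LYP-D3(BJ)/def2-SVP in the gas phase wherever nothing else is named, with each barrier counted from the minimum at the reactant end of the path. The saddle point and the minima on both sides of it were optimised at that level, and every other level is a single point on those structures.

Three questions are open. How high is the barrier at the level of the geometries? What does it become when the dispersion term is left away, and what with another functional and another basis set?

For the barriers, keeping the structures of the saddle point and of the minima on both sides as B3LYP-D3(BJ)/def2-SVP gave them, the barrier in electronic energy above the minimum at the reactant end of the path in the gas phase is 15.6 kcal/mol at B3LYP-D3(BJ)/def2-SVP, 15.3 kcal/mol at B3LYP/def2-SVP and 19.1 kcal/mol at ωB97M-V/def2-TZVP.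

How does the acetyl shift stand between its two ends? At the level of the geometries the calculation gives a reaction energy in electronic energy between the minima at the two ends of the path at B3LYP-D3(BJ)/def2-SVP in the gas phase that comes to -46.6 kcal/mol. Leaving out the dispersion term, it gives a reaction energy in electronic energy between the minima at the two ends of the path at B3LYP/def2-SVP//B3LYP-D3(BJ)/def2-SVP in the gas phase that comes to -47.6 kcal/mol. With the third level it gives a reaction energy in electronic energy between the minima at the two ends of the path at ωB97M-V/def2-TZVP//B3LYP-D3(BJ)/def2-SVP in the gas phase that comes to -38.7 kcal/mol.

Now you can set the barriers against the one you started from. As for dispersion, at B3LYP-D3(BJ)/def2-SVP, in electronic energy, the D3(BJ) dispersion term moves the barrier, counted from the minimum at the reactant end of the path, by 0.4 kcal/mol, which counts as about the same. As for the third level, set against B3LYP-D3(BJ)/def2-SVP, ωB97M-V/def2-TZVP//B3LYP-D3(BJ)/def2-SVP raises the barrier, counted from the minimum at the reactant end of the path, by 3.5 kcal/mol, both in electronic energy in the gas phase.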